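What changes in the reaction of this diene with an aldehyde when the ethoxy group on the aldehyde is replaced by fluorine?

Let us start with what stays the same. Both reactions use the diene `C/[CH:9]=[CH:4]/[CH:6]=[CH2:8]`, and in both it meets the carbon-oxygen double bond of the aldehyde. Here is the reaction as drawn for the ethoxy member: `C/[CH:9]=[CH:4]/[CH:6]=[CH2:8].CCOC[CH:7]=[O:1]>>CCOC[C@@H:7]1[CH2:8][CH:6]=[CH:4][C@@H:9](C)[O:1]1`. Read the labels along the product ring. Two bonds form, C8-C7 and C9-O1, and they close a ring of six atoms. C7-O1 drops to a single bond. C8-C6 and C4-C9 each drop to a single bond as well, and C6-C4 rises to a double bond. All of this is common to both members.

Now for the one difference. The ethoxy member starts from `CCOC[CH:7]=[O:1]`, and the fluoro member starts from `FC[CH:7]=[O:1]`. The changed group stands on the carbon bonded to C7. That carbon neither gains nor loses a bond, and it sits next to a reacting atom.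

This leaves two questions to keep in mind. What does the exchange do to the barrier? And what does it do to the energy at which the step ends?

Take the barrier, and fix the convention for energies: unless the sentence names something else, read every energy as electronic energy at ωB97M-V/def2-TZVP on geometries from B3LYP-D3(BJ)/def2-SVP in the gas phase and every barrier as measured from the separated molecules. The members are compared by their exo transition states, and the endo ones are left out. The calculation finds that going from the fluoro member to the ethoxy member raises the barrier in electronic energy above the separated molecules at ωB97M-V/def2-TZVP//B3LYP-D3(BJ)/def2-SVP in the gas phase by 1.9 kcal/mol, from 20.6 kcal/mol to 22.5 kcal/mol.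

Next, look at each transition state. C8-C7 ends on C7, the atom beside the carbon that carries the group. Our attention goes to that bond, then to C9-O1. For this part of the answer, by bond order is meant the Wiberg bond order in the IAO basis, by charge the IAO charge, at B3LYP-D3(BJ)/def2-SVP. How do the two new bonds stand in the fluoro member? In the optimised structure, at the transition state of the fluoro member, C8-C7 is further along than C9-O1. Now place the two members side by side, atom by atom: the two members are about the same in the mean share of their change in bond order that the two forming bonds have made, the charge on C8, the charge on C9, the charge on C7, the charge on O1 and the synchronicity, all at the transition state.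

The path ends at the product ring, and there the reaction energy in electronic energy between the separate, relaxed molecules of the two sides at ωB97M-V/def2-TZVP//B3LYP-D3(BJ)/def2-SVP in the gas phase for the ethoxy member, -27.3 kcal/mol, is higher than that for the fluoro member, -30.2 kcal/mol.

For a second look at the barriers, compare them at the level of the geometries, where the barrier in electronic energy above the separated molecules at B3LYP-D3(BJ)/def2-SVP in the gas phase for the fluoro member, 15.0 kcal/mol, and that for the ethoxy member, 15.7 kcal/mol, are about the same.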